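What has to happen in `C[C@@H:8]1[CH:9]=[C:1](C(=O)C(F)(F)F)[CH2:2][S:3]1(=O)=O>>C/[CH:8]=[CH:9]\[C:1](C(=O)C(F)(F)F)=[CH2:2].O=[S:3]=O`, and how high is the barrier?

Two bonds have to break, C8-S3 and C2-S3, and no bond has to be made between atoms that start apart. What changes besides is the placing of the double bonds: C8-C9 rises to a double bond, C1-C2 rises to a double bond, and C9-C1 drops to a single bond.

Let us walk round the reactant, `C[C@@H:8]1[CH:9]=[C:1](C(=O)C(F)(F)F)[CH2:2][S:3]1(=O)=O`, atom by atom. It is a five-membered ring: S3, C8, C9, C1, C2, and back to S3. S3 carries two oxygen atoms, and these stay on it from start to finish. C8 carries a methyl group and one hydrogen, and it is a stereocentre as drawn. C9 carries one hydrogen and is doubly bonded to C1. C1 carries the trifluoroacetyl group, whose carbonyl and three fluorines take no part in the bond changes. C2 is a methylene, so the two carbons on sulfur differ: one bears a methyl group, the other bears none.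

Now follow the atoms to the products. With both of its carbon bonds gone, S3 leaves with its two oxygens as sulfur dioxide, `O=S=O`. The four remaining ring carbons form an open chain, C8, C9, C1, C2, and that chain is the diene `[CH2:2]=[C:1](/[CH:9]=[CH:8]\C)C(=O)C(F)(F)F`. Its two double bonds lie at the ends of the chain, with a single bond between them at C9-C1. C2 is now a terminal methylene. C8 carries its methyl group and one hydrogen on a double bond, so it is no longer a stereocentre. As drawn, the methyl group and C1 stand on the same side of C8-C9. The trifluoroacetyl group stays on C1. Every atom of the reactant is found in one of the two products, so one molecule becomes two and no second reactant is needed.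

Energies are electronic, at B3LYP-D3(BJ)/def2-SVP; the barrier is counted from the minimum at the reactant end of the path; each number in a solvent rests on single points at the gas-phase geometries and is set against the gas phase; 0.5 kcal/mol or less counts as about the same. For this whole change the calculation gives a barrier of 23.5 kcal/mol in the gas phase. The conductor-like model raises the barrier by 2.1 kcal/mol in acetonitrile and raises it by 1.2 kcal/mol in toluene. SMD raises the barrier by 2.1 kcal/mol in acetonitrile and raises it by 1.1 kcal/mol in toluene. The conductor-like model and SMD lie within 0.5 kcal/mol of each other in the barrier, for each solvent. Charges are IAO charges. The labelled atoms are S3, C8, C9, C1 and C2, the five atoms of the ring as drawn, and the bonds that change at them are C8-S3, C2-S3, C8-C9, C1-C2 and C9-C1. At the transition state the labelled atoms bear 0.64 e less charge, signs aside, than at the reactant end of the path. Take 100 steps computed alike whose labelled atoms bear over 0.10 e less charge, signs aside, at the transition state: acetonitrile in the conductor-like model lowers the barrier in 31 of them, leaves it about the same in 36 and raises it in 33; this step is among the 33 with the higher barrier; in SMD acetonitrile raises this step's barrier. B3LYP-D3(BJ)/def2-SVP puts this step's gas-phase barrier too low: on the same geometries ωB97M-V/def2-TZVP gives 38.5 kcal/mol.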